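The reaction as drawn, `FC(F)(F)[C:3]([CH:8]=[CH2:6])=[CH2:1].C[C:4]#[C:9]C#N>>C[C:4]1=[C:9](C#N)[CH2:6][CH:8]=[C:3](C(F)(F)F)[CH2:1]1`, puts a trifluoromethyl group on C3, next to the methylene end C1. C8 carries one hydrogen and joins C3 to the other methylene end, C6. In the second molecule the triple bond C4-C9 has a methyl group on C4 and a cyano group on C9. Two bonds form, C1-C4 and C6-C9. At the transition state the reacting atoms form a ring of six atoms. In the product C8-C3 rises to a double bond, C6-C8 drops to a single bond, C3-C1 drops to a single bond and C4-C9 drops to a double bond.

The step drawn here, read from left to right, is a Diels-Alder reaction with an alkyne as the dienophile.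

From the structures one would expect the cyano group to activate the triple bond. The forecaster reasoned that the trifluoromethyl group would lower the frontier orbitals of the diene, and it reasoned that the electronic match would be poorer than for an unsubstituted diene. The forecaster also expected an alkyne to be a slower dienophile than an alkene. The forecaster judged the orientation drawn to be the less favoured one electronically. These points should place the barrier somewhat above that of a simple activated case. The forecaster expected a reaction strongly downhill yet a bit less so than with an alkene dienophile, a mistaken comparison, since Diels-Alder reactions of alkynes are generally more exothermic than those of comparable alkenes.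

Unless the sentence names something else, read every energy as electronic energy at ωB97M-V/def2-TZVP on geometries from B3LYP-D3(BJ)/def2-SVP in the gas phase and every barrier as measured from the separated molecules. The saddle point of this step lies at a 21.7 kcal/mol barrier above the separated molecules, in electronic energy at ωB97M-V/def2-TZVP//B3LYP-D3(BJ)/def2-SVP in the gas phase. The blind forecast of 25.0 kcal/mol for the barrier in electronic energy above the separated molecules at ωB97M-V/def2-TZVP//B3LYP-D3(BJ)/def2-SVP in the gas phase came out 3.3 kcal/mol too high.

The separated molecules are one possible zero, and the complex of the two partners is another. Counting from that complex, the calculation arrives at a 25.9 kcal/mol barrier above the complex of the two partners, in electronic energy at ωB97M-V/def2-TZVP//B3LYP-D3(BJ)/def2-SVP in the gas phase. The distance between the two zeros can also be read on the geometry's own level. Counted from the complex of the two partners the barrier in electronic energy at B3LYP-D3(BJ)/def2-SVP in the gas phase is 5.7 kcal/mol higher than counted from the separated molecules. The depth of the complex is no sharp number here: in a double-zeta basis close partners borrow each other's basis functions, and that lowers both the complex and the transition state by a few kcal/mol against the separated molecules.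

Next the method is varied on one set of structures. With the saddle point and the minima on both sides kept as optimised at B3LYP-D3(BJ)/def2-SVP, the barrier in electronic energy above the separated molecules in the gas phase comes to 15.8 kcal/mol at B3LYP-D3(BJ)/def2-SVP, 18.4 kcal/mol at B3LYP-D3(BJ)/def2-TZVP, 21.9 kcal/mol at M06-2X/def2-TZVP, 14.5 kcal/mol at PBE0-D3(BJ)/def2-SVP and 21.7 kcal/mol at ωB97M-V/def2-TZVP. With the functional kept, from B3LYP-D3(BJ)/def2-SVP to B3LYP-D3(BJ)/def2-TZVP//B3LYP-D3(BJ)/def2-SVP the barrier, counted from the separated molecules, rises by 2.6 kcal/mol; both barriers are in electronic energy in the gas phase. With functional and basis both changed, from B3LYP-D3(BJ)/def2-SVP to M06-2X/def2-TZVP//B3LYP-D3(BJ)/def2-SVP the barrier, counted from the separated molecules, rises by 6.1 kcal/mol; both barriers are in electronic energy in the gas phase. With the functional changed and the basis kept, from B3LYP-D3(BJ)/def2-SVP to PBE0-D3(BJ)/def2-SVP//B3LYP-D3(BJ)/def2-SVP the barrier, counted from the separated molecules, falls by 1.3 kcal/mol; both barriers are in electronic energy in the gas phase.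

The path ends in the product. The two minima show a reaction energy of -62.8 kcal/mol between the minima at the two ends of the path, in electronic energy at ωB97M-V/def2-TZVP//B3LYP-D3(BJ)/def2-SVP in the gas phase. The same minima also show a reaction energy of -60.5 kcal/mol between the minima at the two ends of the path, in electronic energy at B3LYP-D3(BJ)/def2-SVP in the gas phase. The separated species have a reaction energy of -67.1 kcal/mol between the separate, relaxed molecules of the two sides, in electronic energy at ωB97M-V/def2-TZVP//B3LYP-D3(BJ)/def2-SVP in the gas phase. The blind forecast of -48.0 kcal/mol for the reaction energy in electronic energy between the separate, relaxed molecules of the two sides at ωB97M-V/def2-TZVP//B3LYP-D3(BJ)/def2-SVP in the gas phase came out 19.1 kcal/mol too high.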